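Question: what does the step `CC(C)(C)[N+:8](=[CH2:6])[O-:4].C[C:3]#[C:1]C=O>>CC(C)(C)[N:8]1[CH2:6][C:3](C)=[C:1](C=O)[O:4]1` do, how high is its barrier, and what does its transition state look like?

The forecaster's first thought on seeing the structures was that the nitrone carbon, nitrogen and oxygen would act together as a three-atom unit across the triple bond. The step drawn here, read from left to right, is a 1,3-dipolar cycloaddition of a nitrone to an alkyne. Partner A is `[CH2:6]=[N+:8]([O-:4])C(C)(C)C`, which bears O4, C6 and N8, and partner B is `C[C:3]#[C:1]C=O`, which bears C1 and C3. As drawn, two new bonds form, C6-C3 and O4-C1, and they close a five-membered ring of O4, N8, C6, C3 and C1. The methyl group stands on C3 and the aldehyde group on C1, while N8 carries the tert-butyl group.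

The forecaster reasoned that the aldehyde group on C1 would pull electron density out of the triple bond. C3 should then be the electrophilic site of partner B. The forecaster mistook C6 for the nucleophilic end of partner A; in a nitrone that end is the oxygen. On the forecaster's premise, the main orbital interaction should run between C6 and C3, and that bond should be further along than the other. On the same mistaken premise, the forecaster thought the oxygen end the less reactive one, and it reasoned that O4-C1 would lag. From this one would expect the carbon-carbon distance to be the shorter of the two at the transition state. On the barrier, the forecaster argued that the activated triple bond would lower the electronic climb. Bringing two molecules together should add a free-energy cost, and the tert-butyl group should add some resistance. Both forming bonds should still be beyond bonding distance at the transition state, and the triple bond should have only partly rehybridized. The forecaster concluded that the transition state would be central.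

The optimised saddle point has a single imaginary frequency of 443i cm-1. Start with the carbon-carbon contact: the structure has C6-C3 at 1.99 Å at the transition state, and the forecast of 2.20 Å for C6-C3 is 0.21 Å longer than the calculated value. On the oxygen side of the ring, the second contact appears as O4-C1 at 2.39 Å; the forecast of 2.35 Å for O4-C1 is 0.04 Å shorter than the calculated value and counts as a hit. In the product these contacts are ring bonds, with C6-C3 at 1.51 Å at the product end of the path and O4-C1 at 1.36 Å.

By bond order is meant the Wiberg bond order in the IAO basis, by charge the IAO charge, at B3LYP-D3(BJ)/def2-SVP. How far have the bonds come at the saddle point? The bond order of O4-C1 at the transition state, 0.19, is smaller than that of C6-C3, 0.45. C6-C3 has covered 44% of the way to its product bond order at the transition state, and O4-C1 has covered 18% of the way to its product bond order. The two forming bonds have made 31% of their change in bond order on average. Among the bonds already present in the partners, the same structure has a bond order of 1.33 for C6-N8, a bond order of 2.34 for C3-C1 and a bond order of 1.32 for N8-O4. The blind forecast that the transition state would be central does not hold: the transition state is early.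

The motion across the saddle point gives the sequence of the two new bonds. Along the path O4-C1 lags behind C6-C3, and C6-C3 makes up 95% of the stretching of the two forming bonds in the imaginary mode. Along the path the bonds change in one stage.

Next comes the charge on the two molecules. Partner A has given up 0.14 e of charge at the transition state, and partner B has taken up 0.14 e of charge at the transition state. On the oxygen end, the path shows O4 with a charge of -0.49 e at the reactant end of the path and O4 with a charge of -0.40 e at the transition state. On the methylene end, it shows C6 with a charge of -0.26 e at the reactant end of the path and C6 with a charge of -0.19 e at the transition state. On the methyl-bearing alkyne carbon, the path has C3 with a charge of 0.00 e at the reactant end of the path and C3 with a charge of -0.03 e at the transition state. The aldehyde-bearing carbon has C1 with a charge of -0.10 e at the reactant end of the path and C1 with a charge of -0.07 e at the transition state.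

What remains is the energy of the step. Energies are given in free energy (harmonic, 1 atm) at ωB97M-V/def2-TZVP//B3LYP-D3(BJ)/def2-SVP in the gas phase and a barrier is counted from the complex of the two partners, unless something else is named. For the whole step the calculation gives a reaction energy that comes to -39.1 kcal/mol in free energy (harmonic, 1 atm) between the minima at the two ends of the path at ωB97M-V/def2-TZVP//B3LYP-D3(BJ)/def2-SVP in the gas phase. The climb to the saddle point comes out as an 18.8 kcal/mol barrier in free energy (harmonic, 1 atm) above the complex of the two partners at ωB97M-V/def2-TZVP//B3LYP-D3(BJ)/def2-SVP in the gas phase. The blind forecast of 21.0 kcal/mol for the barrier in free energy (harmonic, 1 atm) above the complex of the two partners at ωB97M-V/def2-TZVP//B3LYP-D3(BJ)/def2-SVP in the gas phase lies 2.2 kcal/mol over the calculated value.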